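`C[C:1]1=[N+:6]([O-:8])CCC1.C/[CH:2]=[CH:7]/C>>C[C@:1]12CCC[N:6]1[O:8][C@H:7](C)[C@H:2]2C`

`C[C:1]1=[N+:6]([O-:8])CCC1.C/[CH:7]=[CH:2]/C=O>>C[C@:1]12CCC[N:6]1[O:8][C@H:7](C)[C@H:2]2C=O`

Read from left to right, both reactions drawn here are of one class: each is a 1,3-dipolar cycloaddition of a nitrone to an alkene.

One group separates the two drawings: the methyl member carries a methyl group on C2 of the alkene, and the formyl member carries a formyl group on that carbon. Everything else is shared. The nitrone in both is a five-membered ring of four carbons and N6, with a methyl group on C1. C1 is double-bonded to N6, N6 bears the positive charge and O8 the negative one. The alkene in both has a trans double bond, C2-C7, with a methyl group on C7. In both reactions two bonds form: C1-C2 and O8-C7. No bond is drawn as breaking; C1-N6 and C2-C7 each drop to a single bond, and the formal charges on N6 and O8 are gone from the drawn products. The changed group sits directly on a reacting atom: C2 is one end of the new C1-C2 bond. Each product is a neutral bicycle, with a new five-membered ring of C1, C2, C7, O8 and N6 fused to the old ring along C1-N6. In the products, C2 holds the methyl group in one and the formyl group in the other.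

Which barrier is the lower is said only for gaps over 1.0 kcal/mol; the barriers are given in electronic energy, in the gas phase; a barrier means, for both members, the height above the separated molecules; both levels use one set of geometries, optimised at B3LYP-D3(BJ)/def2-SVP.

The barriers at B3LYP-D3(BJ)/def2-SVP are 12.1 kcal/mol for the methyl member and 2.1 kcal/mol for the formyl member; between the two lies a gap of 10.0 kcal/mol, the formyl member being the lower.

The methyl member comes to a barrier of 17.6 kcal/mol at B3LYP-D3(BJ)/def2-TZVP, the formyl member to one of 7.9 kcal/mol; between the two lies a gap of 9.7 kcal/mol, the formyl member being the lower.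

The barriers move by +5.5 kcal/mol for the methyl member and by +5.8 kcal/mol for the formyl member between B3LYP-D3(BJ)/def2-SVP and B3LYP-D3(BJ)/def2-TZVP; with its sign, as the formyl member's barrier less the methyl member's, the gap reads -10.0 kcal/mol and then -9.7 kcal/mol: a move of 0.3 kcal/mol.

Over 436 counted pairs, made of 554 reactions of this class, a single barrier moves by a median of 5.5 kcal/mol, the gap of a pair by a median of 0.5 kcal/mol, signs left aside; eight of ten gaps stay within 1.0 kcal/mol; of the 321 pairs with a called gap at B3LYP-D3(BJ)/def2-SVP the order is the same at B3LYP-D3(BJ)/def2-TZVP for 289, the other way round for 2 and too close to call for 30; this pair is among those counted.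

Where a further pair of the class comes in, the gap at B3LYP-D3(BJ)/def2-TZVP is estimated as the gap at B3LYP-D3(BJ)/def2-SVP, plus or minus 1.0 kcal/mol in eight cases of ten; a barrier by itself moves by 5.5 kcal/mol in the median, at least twice as far as a gap (0.5 kcal/mol); these numbers are on the change of level alone, not on how true either level is.

For this pair the gap's move is 0.3 kcal/mol: within the 1.0 kcal/mol that covers eight cases of ten; the formyl member has the lower barrier at B3LYP-D3(BJ)/def2-SVP and at B3LYP-D3(BJ)/def2-TZVP alike: the order holds.

How often such an estimate holds was counted on some computed cases of the class; for further cases it may hold less often.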